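What happens to the bonds in the step `N[C:9]1=[C:3](N)C[CH2:5][C:6]1=O>>N[C:9](=[C:6]=O)[C:3]1(N)C[CH2:5]1`, and what barrier does it have? The ring in which the bonds change holds four reacting atoms at the saddle point: C5, C3, C9 and C6. A carbon-carbon bond forms, a carbon-carbon bond breaks, a carbon-carbon single bond becomes a double bond and a carbon-carbon double bond becomes a single bond: this pattern the step shares with the other members of its class, steps that start from one molecule, all from two public data sets, all recomputed at one level. Of a structure only the changing bonds, and which of them have an atom in common, decide on membership; 10 non-hydrogen atoms is the largest member's size.

The reactant is a five-membered carbon ring with a ketone at C6. Its ring atoms run C9, C3, an unlabelled methylene carbon, the methylene carbon C5 and C6, which closes back onto C9. A double bond joins C9 and C3, and each of these two carbons carries an amino group. C5-C3 forms and C5-C6 breaks in the same step. C6-C9 rises to a double bond, and C9-C3 drops to a single bond. The product holds a new three-membered ring of C3, C5 and the unlabelled methylene carbon. C3 bears its amino group and, outside that ring, C9. C9 bears the second amino group and stands doubly bonded to C6. C6 is doubly bonded to the oxygen as well: C9, C6 and the oxygen form a ketene unit.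

The two barriers told here count from the minimum at the reactant end of the path; in this class one molecule passes through the saddle point; all at B3LYP-D3(BJ)/def2-SVP in the gas phase, the geometries and harmonic frequencies too. Zero-point energy is what a molecule's vibrations keep at absolute zero; a barrier takes in its change from starting point to saddle point. The electronic barrier of this step, 78.8 kcal/mol, becomes 75.5 kcal/mol with zero-point energy: the correction amounts to -3.3 kcal/mol. -2.6 kcal/mol is the median correction over 812 of the class's steps, and -3.5 kcal/mol to -1.4 kcal/mol holds four in five of them; the step told here lies inside that range. With only the electronic barrier of a further step in hand: take off 2.6 kcal/mol, keep 1.2 kcal/mol as margin; at least four of five counted steps lay inside. 78.8 kcal/mol less 2.6 kcal/mol leaves 76.2 kcal/mol; computed: 75.5 kcal/mol; the gap, 0.7 kcal/mol, lies inside the margin.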